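The forecaster saw the drawn structures, the bonds that change, the level and the medium, and it saw no number of the calculation. The reaction as drawn is `[C@@H]1(c2n[c:5]([Cl:6])nc3c2ncn3Cc2ccccc2)CCCO1.n1[n-:4]ccc1>>[Cl-:6].c12c(n[c:5](-[n:4]3cccn3)nc2n(cn1)Cc1ccccc1)[C@H]1OCCC1`. The change drawn is an attack of an anionic nucleophile at a halogen-bearing aromatic carbon. In the substrate C5 carries Cl6 and stands between two nitrogen atoms of a six-membered ring, and that ring is fused to a five-membered ring with two further nitrogen atoms. The six-membered ring also bears the tetrahydrofuranyl group, and a benzyl group stands on a nitrogen atom of the five-membered ring. The pyrazolide is a five-membered ring with a formal negative charge on N4. The bond C5-N4 forms, the bond Cl6-C5 breaks, and chloride appears as a product.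

The forecaster reasoned that the two nitrogen atoms beside C5 could take up negative charge, so that C5 should be strongly activated. The forecaster judged that the fused imidazole ring would donate some electron density. The tetrahydrofuranyl group should offer little activation. Pyrazolide was thought to be a soft, delocalised and fairly weak nucleophile, while chloride should be a good leaving group. The forecaster reasoned that the anion would sit bound to the substrate through weak contacts to its hydrogen atoms, and that giving up part of this binding to reach C5 would raise the barrier. The forecaster pictured the transition state as a stretched addition adduct. C5-N4 was expected to be clearly longer than a normal single bond yet well formed. Cl6-C5 was expected to be clearly stretched, with chloride moving away.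

Behind coordinates and energies stands a neural network potential named OrbMol v2. Throughout, energies are gas-phase electronic energy, measured from the complex of both partners. For the step as drawn the computation yields a barrier of 22.9 kcal/mol, and the blind guess of 15.0 kcal/mol for the barrier lies 7.9 kcal/mol under the calculated value. Next comes a reaction energy of -22.5 kcal/mol between the path's two minima, the products lying together as one complex. The barrier starts from a single conformer and arrangement of the partners, and a lower one may exist.

The two changing bonds are the next question. Bond orders (Wiberg) and charges stem from GFN2-xTB. The saddle point carries a bond order of 0.36 for C5-N4 in the transition state beside a bond order of 0.92 for Cl6-C5. For the forming bond, the product has a C5-N4 distance of 1.42 Å at the product end. The saddle point has C5-N4 of length 2.04 Å at the transition state, and the guess of 1.85 Å for C5-N4 is 0.19 Å shorter than the calculated value. For the breaking bond, the reactants have a Cl6-C5 distance of 1.75 Å at the start of the path. The optimised transition state has a Cl6-C5 distance of 1.77 Å at the transition state. The forecast of 2.05 Å for Cl6-C5 is 0.28 Å longer than the calculated value. The potential was trained to match ωB97M-V/def2-TZVPD. A correction fitted to DFT on related steps lowered the energy of the saddle point by three tenths of a kcal/mol.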